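`Clc1ccc([C:3]#[N+:9][S-:4])cc1.Br[C:7]#[CH:5]>>Clc1ccc(-[c:3]2[n:9][s:4][cH:5][c:7]2Br)cc1`

`Clc1ccc([C:3]#[N+:9][S-:4])cc1.C[C:7]#[CH:5]>>C[c:7]1[c:3](-c2ccc(Cl)cc2)[n:9][s:4][cH:5]1`

Read from left to right, both reactions drawn here are of one class: each is a 1,3-dipolar cycloaddition of a nitrile sulfide to an alkyne.

Both reactions start from the same nitrile sulfide. In that molecule a benzene ring bears chlorine para to C3, C3 is triply bonded to N9, and N9 is bonded to S4; the formal positive charge stands on N9, the formal negative charge on S4. Its partner in each reaction is a terminal alkyne, in which C7 is triply bonded to C5 and C5 carries hydrogen. Two bonds form in both the bromo member and the methyl member: C3-C7 and S4-C5. No bond breaks as drawn. C3-N9 and C7-C5, triple bonds in the reactants, become bonds of the new ring. The one group that is changed sits on C7: bromine in the bromo member, methyl in the methyl member. C7 is itself a reacting atom, one end of a forming bond. Each product is a five-membered isothiazole ring. Its ring atoms run C3, N9, S4, C5, C7, with the chlorophenyl ring on C3 and hydrogen on C5.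

The numbers compared are barriers at B3LYP-D3(BJ)/def2-SVP in the gas phase; a gap is called only where it is larger than 1.0 kcal/mol; the geometries come from B3LYP-D3(BJ)/def2-SVP for both kinds of energy, the harmonic frequencies from the same level; the two barriers have the same kind of zero: the separated molecules; for the free energies every molecule counts as an ideal gas at 1 atm and 298.15 K; the free energy, unlike the electronic energy, counts that two separate molecules give up free motion to reach one saddle point.

For the bromo member the barrier in electronic energy is 7.6 kcal/mol, for the methyl member it is 9.9 kcal/mol; between the two lies a gap of 2.3 kcal/mol, the bromo member being the lower.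

In free energy, the bromo member has a barrier of 17.8 kcal/mol and the methyl member one of 21.2 kcal/mol; the bromo member's is the lower by 3.4 kcal/mol.

With the change of the kind of energy the bromo member's barrier moves by +10.2 kcal/mol and the methyl member's by +11.3 kcal/mol; with its sign, as the methyl member's barrier less the bromo member's, the gap reads +2.3 kcal/mol and then +3.4 kcal/mol: a move of 1.1 kcal/mol.

For the 343 pairs counted in this class, which 273 reactions make up, the median size of a barrier's move is 11.8 kcal/mol, that of a gap's move 0.4 kcal/mol; 1.0 kcal/mol or less is the move of eight gaps in ten; counted over the 116 pairs whose gap is called in electronic energy: the same order in free energy in 84, the other order in none, too close to call in 32; this pair is one of those counted.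

Where a further pair of the class comes in, the gap in free energy is estimated as the gap in electronic energy, plus or minus 1.0 kcal/mol in eight cases of ten; a single barrier is another matter: its median move, 11.8 kcal/mol, is at least twice the gap's, 0.4 kcal/mol; the 1.0 kcal/mol comes from the spread of the gaps' moves and says nothing of the error of the harmonic treatment.

Worked on this pair: a move of 1.1 kcal/mol, beyond the allowance of 1.0 kcal/mol; and the order stands: the lower barrier is the bromo member's in electronic energy and in free energy.

How often such an estimate holds was counted on some computed cases of the class; for further cases it may hold less often.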